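Two bonds have to be made in `[CH:7]#[N+:4][CH2-:1].Fc1ccccc1[C:2]#[CH:8]>>Fc1ccccc1[C:2]1=[CH:8][CH2:1][N:4]=[CH:7]1`: C7-C2 and C1-C8. No bond has to break. I am reading the left side slowly, so that I keep the atoms straight later. The smaller molecule is a chain of three heavy atoms: C7 carries one hydrogen and is triply bonded to N4, N4 carries the formal plus charge, and C1 is a methylene end with the formal minus charge. The other molecule is a terminal alkyne: C8 carries one hydrogen, and C2 is bonded to the benzene ring, at the ring carbon next to the one that bears fluorine. C2-C8 and N4-C7 are each drawn triple on the left and double on the right. The fluorine and the benzene ring are drawn unchanged on both sides.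

The right side holds a five-membered ring with one nitrogen in it and no formal charges. Walking round that ring from the carbon that bears the benzene ring: C2, C8, C1, N4, C7, then back to C2. C8 and C1 end up neighbours, and so do C7 and C2.

As drawn, from left to right, this step is a 1,3-dipolar cycloaddition of a nitrile ylide to an alkyne.

Conventions, so that I do not mix them up later: the level is B3LYP-D3(BJ)/def2-SVP in the gas phase and the energies are given in electronic energy, unless something else is named; a barrier is counted from the complex of the two partners. And by bond order is meant the Wiberg bond order in the IAO basis, by charge the IAO charge.

The atoms to watch along the path are C7 with C2 and C1 with C8. 1% into the stretch of the path in which the bonds change, the electronic energy at B3LYP-D3(BJ)/def2-SVP in the gas phase stands at 7.5 kcal/mol above the complex of the two partners; C7-C2 is 2.77 Å long (bond order 0.05), C1-C8 is 2.73 Å long (0.06).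

Where on this stretch does the transition state lie? The transition state lies at 26% of the stretch of the path in which the bonds change.

What do C7-C2 and C1-C8 look like at that point? 26% into the stretch of the path in which the bonds change, the electronic energy at B3LYP-D3(BJ)/def2-SVP in the gas phase stands at 11.5 kcal/mol above the complex of the two partners; C7-C2 is 2.50 Å long (bond order 0.18), C1-C8 is 2.41 Å long (0.23).

How high is the barrier, then? The calculation finds a barrier of 11.5 kcal/mol in electronic energy above the complex of the two partners at B3LYP-D3(BJ)/def2-SVP in the gas phase. Beside it stands a barrier of 12.2 kcal/mol in electronic energy above the complex of the two partners at ωB97M-V/def2-TZVP//B3LYP-D3(BJ)/def2-SVP in the gas phase.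

How much of the change in bond order is done at the transition state? The two forming bonds have made 20% of their change in bond order at the transition state, on average: by that measure (under 40% early, over 60% late) it is early; where it lies on the way, in per cent of the stretch, is another measure. The path has a single stage.

Back to C7-C2 and C1-C8 for one more look. 75% into the stretch of the path in which the bonds change, the electronic energy at B3LYP-D3(BJ)/def2-SVP in the gas phase stands at 36.0 kcal/mol below the complex of the two partners; C7-C2 is 1.93 Å long (bond order 0.78), C1-C8 is 1.81 Å long (0.88). At 75% of that stretch the path is not yet at its end: the energy there lies 50.9 kcal/mol above the minimum at the product end of the path. For the step as drawn the calculation gives a reaction energy in electronic energy between the minima at the two ends of the path at B3LYP-D3(BJ)/def2-SVP in the gas phase that comes to -86.9 kcal/mol.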